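In `CC(C)(C)[C@@H:6]1[CH:4]=[CH:9][CH2:3][C:5](=O)[O:2]1>>CC(C)(C)/[CH:6]=[CH:4]\[CH:9]=[CH2:3].O=[C:5]=[O:2]`, C6 bears a tert-butyl group and one hydrogen, and it is joined to the ring oxygen O2 and to the alkene carbon C4. Next to O2 stands C5, the carbonyl carbon of the ester group, which carries the exocyclic oxygen, and C5 is tied to the methylene carbon C3. C3 in turn is joined to C9, the second alkene carbon, and C9 is double-bonded to C4. Counting round from C6 through C4, C9, C3, C5 and O2 gives a ring of six atoms, so the reactant is a lactone, with its one stereocentre at C6.

The products as drawn are a diene and carbon dioxide. The carbon dioxide holds C5, O2 and the exocyclic oxygen, so the ring has to open at two places: C3-C5 breaks and C6-O2 breaks. O2-C5 rises to a double bond, which supplies the second carbon-oxygen double bond of carbon dioxide. The remaining four ring carbons, C6, C4, C9 and C3, make up the chain of the diene. C4-C6 rises to a double bond, C3-C9 rises to a double bond, and C9-C4 drops to a single bond. Six bonds change in all, and these are the six bonds of the ring. The tert-butyl group stays on C6, at one end of the diene, and C3 becomes the methylene end at the other. The stereocentre at C6 is gone, and the C4-C6 double bond is drawn with C9 cis to the tert-butyl group. No carbon-hydrogen bond changes, and no atom bears a formal charge in any of the three structures.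

No structure was relaxed in a solvent: each number there rests on single points at the gas-phase geometries and is set against the gas phase; energies are electronic, at B3LYP-D3(BJ)/def2-SVP, the barrier counted from the minimum at the reactant end of the path; 0.5 kcal/mol or less counts as about the same. The calculation gives this step a barrier of 48.3 kcal/mol in the gas phase. With the conductor-like model, acetonitrile lowers the barrier by 2.8 kcal/mol; toluene lowers it by 1.4 kcal/mol. With SMD, acetonitrile lowers the barrier by 2.1 kcal/mol; toluene lowers it by 0.8 kcal/mol. For acetonitrile SMD leaves the barrier 0.7 kcal/mol above the conductor-like model's, the larger of the two gaps between the models. The charges are IAO charges. The labelled atoms are, as drawn, the ring atoms C3, C4, C5, C6, C9 and O2, and the bonds that change at them are C3-C5, C6-O2, C3-C9, C4-C6, O2-C5 and C9-C4. The labelled atoms bear about as much charge, whatever its sign, at the transition state as at the reactant end of the path: within 0.10 e. Take the 8,461 steps computed alike whose labelled atoms bear about as much charge, signs aside, at the transition state, within 0.10 e: in every 100 of them acetonitrile in the conductor-like model lowers the barrier in 54, leaves it about the same in 33 and raises it in 13; this step is among the 54 with the lower barrier; in SMD acetonitrile lowers this step's barrier. B3LYP-D3(BJ)/def2-SVP puts this step's gas-phase barrier too low: on the same geometries ωB97M-V/def2-TZVP gives 55.4 kcal/mol.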